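`C[CH:1]=[N+:8]=[N-:6].O=[N+]([O-])c1ccc([C:5](c2ccccc2)=[S:9])cc1`

Reactant end of the path: two partners, with C1 and S9 unbonded and N6 and C5 unbonded. The reaction as drawn is `C[CH:1]=[N+:8]=[N-:6].O=[N+]([O-])c1ccc([C:5](c2ccccc2)=[S:9])cc1>>C[C@@H:1]1[N:8]=[N:6][C@:5](c2ccccc2)(c2ccc([N+](=O)[O-])cc2)[S:9]1`.

On the left, C1 carries a methyl group and a hydrogen and is double-bonded to N8, which has the positive formal charge; N6, at the end of the chain, has the negative one. In the other partner, C5 bears a phenyl ring and a nitrophenyl ring and is double-bonded to S9.

As drawn, from left to right, this step is a 1,3-dipolar cycloaddition of a diazo compound to a thiocarbonyl group. The other way round in which these two partners could join is not computed here, so this calculation says nothing on which way round is preferred.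

Now read the two sides against each other. Two bonds form, C1-S9 and N6-C5. Each joins an end atom of one partner to an end atom of the other: C1 and N6 are the ends of the three-atom chain, while C5 and S9 are the two atoms of the thiocarbonyl group. C1-N8 drops to a single bond, and S9-C5 drops to a single bond. N8-N6 is drawn double on both sides. The ring in the drawn product holds five atoms, in the sequence C1, N8, N6, C5, S9. C1 and C5 each end up with four different neighbours. The methyl group, both aromatic rings and the nitro group stay as drawn.

Conventions for these notes: barriers are counted from the complex of the two partners; unless something else is named they are given in electronic energy, in the gas phase, at B3LYP-D3(BJ)/def2-SVP; by bond order is meant the Wiberg bond order in the IAO basis.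

The pairs to watch are C1 with S9 and N6 with C5: 1% into the stretch of the path in which the bonds change, the electronic energy at B3LYP-D3(BJ)/def2-SVP in the gas phase stands at 1.0 kcal/mol above the complex of the two partners; C1-S9 is 2.91 Å long (bond order 0.07), N6-C5 is 2.82 Å long (0.06).

Where does the transition state lie? The transition state comes at 45% of the stretch of the path in which the bonds change.

How high does that point stand? The calculation gives a barrier in electronic energy above the complex of the two partners at B3LYP-D3(BJ)/def2-SVP in the gas phase that comes to 5.5 kcal/mol. Right beside it stands a barrier in electronic energy above the complex of the two partners at ωB97M-V/def2-TZVP//B3LYP-D3(BJ)/def2-SVP in the gas phase that comes to 6.0 kcal/mol.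

How far have the two forming bonds come at that point? The two forming bonds have made 32% of their change in bond order at the transition state, on average: by that measure (under 40% early, over 60% late) it is early; where it lies on the way, in per cent of the stretch, is another measure.

Along the path the bonds change in one stage.

Back to C1-S9 and N6-C5, at the last point I note down: 99% into the stretch of the path in which the bonds change, the electronic energy at B3LYP-D3(BJ)/def2-SVP in the gas phase stands at 13.5 kcal/mol below the complex of the two partners; C1-S9 is 1.87 Å long (bond order 0.93), N6-C5 is 1.61 Å long (0.86).

The point at 99% of that stretch is not the path's end: its energy stands 4.3 kcal/mol above the minimum at the product end of the path. The step carries a -17.8 kcal/mol reaction energy in electronic energy between the minima at the two ends of the path at B3LYP-D3(BJ)/def2-SVP in the gas phase. With the geometries unchanged, a better level, ωB97M-V/def2-TZVP, gives this step a reaction energy of -28.0 kcal/mol.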